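Look at the bonds. In `[H]/N=C(\N)[C:3]1=[C:2](N)[NH:8][CH2:6]1` the single bond C6-N8 breaks, and that opens the four-membered ring. C3-C6 rises to a double bond, C2-C3 drops to a single bond, and C2-N8 rises to a double bond. What is left? The open chain `[H]/N=C(\N)[C:3](/[C:2](N)=[N:8]/[H])=[CH2:6]`, with a methylene end at C6 and an imine nitrogen at N8. At the transition state the reacting atoms form a ring of four atoms.

Now the open questions. How high is the barrier for this ring opening? And how long does a molecule of the reactant wait until it is going over the barrier?

You need a convention: unless something else is named, an energy here is a free energy (low modes after Grimme, 1 M) at ωB97M-V/def2-TZVP on geometries from B3LYP-D3(BJ)/def2-SVP in the gas phase, and a barrier is counted from the minimum at the reactant end of the path. For the ring opening the calculation finds a barrier in free energy (low modes after Grimme, 1 M) above the minimum at the reactant end of the path at ωB97M-V/def2-TZVP//B3LYP-D3(BJ)/def2-SVP in the gas phase that comes to 27.3 kcal/mol.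

What is a rate constant here? It is what transition state theory gives for such a barrier at one temperature, for the gas phase. And a half-life? It is the time after which half of the starting molecules are left at that rate constant.

Take the temperatures in turn. Transition state theory yields an Eyring rate constant of 5.9 x 10^-8 s-1 at 298.15 K (25 °C), from the free energy (low modes after Grimme, 1 M) barrier carried to that temperature, which corresponds to a half-life of 136.7 d at 298.15 K (25 °C), from the free energy (low modes after Grimme, 1 M) barrier carried to that temperature. That is a time counted in months. Next comes an Eyring rate constant of 8.2 x 10^-5 s-1 at 353 K (80 °C), from the free energy (low modes after Grimme, 1 M) barrier carried to that temperature, and with it a half-life of 2.3 h at 353 K (80 °C), from the free energy (low modes after Grimme, 1 M) barrier carried to that temperature. That is a matter of hours. The third pair is an Eyring rate constant of 4.6 x 10^-3 s-1 at 393 K (120 °C), from the free energy (low modes after Grimme, 1 M) barrier carried to that temperature and a half-life of 2.5 min at 393 K (120 °C), from the free energy (low modes after Grimme, 1 M) barrier carried to that temperature. That is a matter of minutes.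

How firmly can you lean on such times? Read this caution with them.

None of these times is sharper than the barrier behind it, and a barrier at this level may be off by 3 to 5 kcal/mol, which at room temperature is a factor of about 160 to 4,600 in rate.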